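Look at what hangs on the reacting carbons in `CC[C:5]([CH:6]=[CH2:1])=[CH2:7].O=C[C:2](F)=[CH2:4]>>CC[C:5]1=[CH:6][CH2:1][CH2:4][C@@:2](F)(C=O)[CH2:7]1`. In the diene `[CH2:1]=[CH:6][C:5](=[CH2:7])CC`, C1 and C7 are plain methylene ends, and C5, right next to C7, carries an ethyl group. In `[CH2:4]=[C:2](F)C=O`, C4 is also a plain methylene end, while C2 carries both a fluorine and a formyl group, so all the substitution on that partner sits on one carbon. Two bonds form, C1-C4 and C7-C2. C6-C5 rises to a double bond, while C1-C6, C5-C7 and C4-C2 each drop to a single bond. The product `CC[C:5]1=[CH:6][CH2:1][CH2:4][C@@:2](F)(C=O)[CH2:7]1` is a six-membered ring with the fluorine and the formyl group on C2 and the ethyl group on C5. As drawn, from left to right, this step is a Diels-Alder reaction.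

The saddle point and the minima on both sides were optimised at B3LYP-D3(BJ)/def2-SVP, and every other level here is a single point on those structures. At the saddle point the reacting atoms form a ring of six atoms, and the shape is endo. How high is the barrier for this pair? How much energy does the step release? And how far do those numbers differ from one level to another?

What follows is electronic energy at B3LYP-D3(BJ)/def2-SVP in the gas phase, with each barrier counted from the separated molecules, wherever nothing else is named. The climb from the two molecules to the saddle point comes out as an 8.4 kcal/mol barrier at B3LYP-D3(BJ)/def2-SVP in the gas phase, in electronic energy, above the separated molecules. The whole step has a -48.5 kcal/mol reaction energy at B3LYP-D3(BJ)/def2-SVP in the gas phase, in electronic energy, between the separate, relaxed molecules of the two sides.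

Now the single points. The first one gives a 16.3 kcal/mol barrier at B3LYP/6-31G(d)//B3LYP-D3(BJ)/def2-SVP in the gas phase, in electronic energy, above the separated molecules. For the whole step it has a -41.9 kcal/mol reaction energy at B3LYP/6-31G(d)//B3LYP-D3(BJ)/def2-SVP in the gas phase, in electronic energy, between the separate, relaxed molecules of the two sides. Going from B3LYP-D3(BJ)/def2-SVP to B3LYP/6-31G(d)//B3LYP-D3(BJ)/def2-SVP, in electronic energy in the gas phase, raises the barrier, counted from the separated molecules, by 7.9 kcal/mol.

The next single point uses the same basis set and shows a 7.6 kcal/mol barrier at B3LYP-D3(BJ)/6-31G(d)//B3LYP-D3(BJ)/def2-SVP in the gas phase, in electronic energy, above the separated molecules. The step there has a -48.6 kcal/mol reaction energy at B3LYP-D3(BJ)/6-31G(d)//B3LYP-D3(BJ)/def2-SVP in the gas phase, in electronic energy, between the separate, relaxed molecules of the two sides. Going from B3LYP-D3(BJ)/def2-SVP to B3LYP-D3(BJ)/6-31G(d)//B3LYP-D3(BJ)/def2-SVP, in electronic energy in the gas phase, moves the barrier, counted from the separated molecules, by 0.8 kcal/mol: the two values count as about the same.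

A third single point changes only the basis set of the geometry's own level and brings a 12.1 kcal/mol barrier at B3LYP-D3(BJ)/def2-TZVP//B3LYP-D3(BJ)/def2-SVP in the gas phase, in electronic energy, above the separated molecules. Its figure for the whole step is a -41.8 kcal/mol reaction energy at B3LYP-D3(BJ)/def2-TZVP//B3LYP-D3(BJ)/def2-SVP in the gas phase, in electronic energy, between the separate, relaxed molecules of the two sides. Going from B3LYP-D3(BJ)/def2-SVP to B3LYP-D3(BJ)/def2-TZVP//B3LYP-D3(BJ)/def2-SVP, in electronic energy in the gas phase, raises the barrier, counted from the separated molecules, by 3.7 kcal/mol.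

Then the basis set of the geometry stays and a different functional comes in, with a 6.7 kcal/mol barrier at PBE0-D3(BJ)/def2-SVP//B3LYP-D3(BJ)/def2-SVP in the gas phase, in electronic energy, above the separated molecules. Its figure for the step is a -58.3 kcal/mol reaction energy at PBE0-D3(BJ)/def2-SVP//B3LYP-D3(BJ)/def2-SVP in the gas phase, in electronic energy, between the separate, relaxed molecules of the two sides. Going from B3LYP-D3(BJ)/def2-SVP to PBE0-D3(BJ)/def2-SVP//B3LYP-D3(BJ)/def2-SVP, in electronic energy in the gas phase, lowers the barrier, counted from the separated molecules, by 1.7 kcal/mol.

The final single point changes functional and basis set alike, and the calculation arrives at a 13.5 kcal/mol barrier at M06-2X/6-311+G(d,p)//B3LYP-D3(BJ)/def2-SVP in the gas phase, in electronic energy, above the separated molecules. For the whole step it has a -50.5 kcal/mol reaction energy at M06-2X/6-311+G(d,p)//B3LYP-D3(BJ)/def2-SVP in the gas phase, in electronic energy, between the separate, relaxed molecules of the two sides. Going from B3LYP-D3(BJ)/def2-SVP to M06-2X/6-311+G(d,p)//B3LYP-D3(BJ)/def2-SVP, in electronic energy in the gas phase, raises the barrier, counted from the separated molecules, by 5.1 kcal/mol.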